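Let us start with what you can read off the two drawings. The first partner is `[CH:9]#[N+:8][O-:6]`: three heavy atoms in a row, with a hydrogen on C9, a formal positive charge on N8 and a formal negative charge on O6. The second is `COC(=O)[C:7](Cl)=[CH2:2]`. Look at its double bond. What sits on C7? A chlorine atom and a methyl ester group. And on C2? Only two hydrogens; it is a plain methylene end.

Now the product, `COC(=O)[C@@:7]1(Cl)[CH:9]=[N:8][O:6][CH2:2]1`. It holds a ring of five atoms, and you can trace it round: C7, C9, N8, O6, C2 and back to C7. Two bonds form, C9-C7 and O6-C2. In the drawing, C9-N8 drops to a double bond, and C7-C2 drops to a single bond. So the carbon end of the three-atom partner goes to the carbon that carries chlorine and ester, and the oxygen end goes to the methylene carbon. In the calculation the reacting atoms form a ring of five atoms at the transition state, and there the ester carbonyl group is s-cis to the reacting C7-C2 double bond.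

That leaves the questions that drawings cannot answer. How high is the barrier? Where on the path does the transition state lie? And how far has each of the two new bonds come at the places where we stop to look?

Two conventions are needed, and I give each once. On energies: barriers are counted from the complex of the two partners; unless something else is named they are given in electronic energy, in the gas phase, at B3LYP-D3(BJ)/def2-SVP. On bonding: by bond order is meant the Wiberg bond order in the IAO basis, by charge the IAO charge.

Now walk along the path from the reactant end. At our opening stop, keep your eye on the two gaps that have to close, the one between the two carbons and the one between oxygen and the methylene carbon. In the computed path, 2% into the stretch of the path in which the bonds change, the electronic energy at B3LYP-D3(BJ)/def2-SVP in the gas phase stands at 7.6 kcal/mol above the complex of the two partners; C9-C7 is 2.62 Å long (bond order 0.04), O6-C2 is 2.47 Å long (0.07).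

Where is the top? According to the calculation, the transition state lies at 36% of the stretch of the path in which the bonds change. What does that say about its character? Here judged by how far the bond changes have come, the transition state is early. And the two new bonds at that place? You find that O6-C2 and C9-C7 are about equally far along at the transition state.

Move on past the top and look at the same two distances again, with their bond orders beside them. At this second stop, 52% into the stretch of the path in which the bonds change, the electronic energy at B3LYP-D3(BJ)/def2-SVP in the gas phase stands at 12.9 kcal/mol above the complex of the two partners; C9-C7 is 2.01 Å long (bond order 0.52), O6-C2 is 2.07 Å long (0.47).

Is there any pause on the way, any sign of a second act? The calculation finds that along the path the bonds change in one stage. You can also ask each new bond where its own midpoint lies. For the carbon-carbon bond, C9-C7 reaches half of its change at 50% of the stretch of the path in which the bonds change. For the carbon-oxygen bond, O6-C2 reaches half of its change at 52% of that stretch.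

That brings us to the height of the climb. The path itself has a barrier in electronic energy above the complex of the two partners at B3LYP-D3(BJ)/def2-SVP in the gas phase that comes to 16.5 kcal/mol. Taking the same geometries to the second method yields a barrier in electronic energy above the complex of the two partners at ωB97M-V/def2-TZVP//B3LYP-D3(BJ)/def2-SVP in the gas phase that comes to 18.4 kcal/mol.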